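`C[c:6]1[cH:3][cH:1]c(=O)o[cH:9]1.FC(F)(F)[C:8]#[CH:2]`

When the group on C8 changes from trifluoromethyl to 2-thienyl, what happens to the transition state in which the two new carbon-carbon bonds are made?

The trifluoromethyl member is drawn as `C[c:6]1[cH:3][cH:1]c(=O)o[cH:9]1.FC(F)(F)[C:8]#[CH:2]>>C[C:6]1=[CH:3][C@@H:1]2C(=O)O[C@H:9]1[CH:2]=[C:8]2C(F)(F)F`, and the 2-thienyl member as `C[c:6]1[cH:3][cH:1]c(=O)o[cH:9]1.c1csc([C:8]#[CH:2])c1>>C[C:6]1=[CH:3][C@@H:1]2C(=O)O[C@H:9]1[CH:2]=[C:8]2c1cccs1`. Both start from the ring `Cc1ccc(=O)oc1`, six atoms with a ring oxygen, a carbonyl group and a methyl group. The alkyne partner is `C#CC(F)(F)F` in one member and `C#Cc1cccs1` in the other.

Where does the change sit? The two new bonds are C1-C8 and C9-C2, and both carbons of the alkyne take part: C8 bonds to C1, and C2 bonds to C9. The varied group stands on C8 itself, an atom that forms a new bond, while C2 carries a hydrogen.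

Three things stay open. What does the swap do to the barrier? How far has each new bond come at the transition state in each member? And where does the step end?

Start with the barrier. Barriers are counted from the separated molecules; unless something else is named they are given in electronic energy, in the gas phase, at ωB97M-V/def2-TZVP//B3LYP-D3(BJ)/def2-SVP. In the calculation, from the trifluoromethyl member to the 2-thienyl member the barrier in electronic energy above the separated molecules at ωB97M-V/def2-TZVP//B3LYP-D3(BJ)/def2-SVP in the gas phase goes up by 5.2 kcal/mol, from 19.7 kcal/mol to 24.9 kcal/mol.

What do the two transition states look like? Charges are IAO charges and bond orders are Wiberg bond orders in the IAO basis, at B3LYP-D3(BJ)/def2-SVP. The transition state is early in both members.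

The group stands on C8. The next bond to ask about is C1-C8, the bond that C8 itself makes. How far has it come? The share of its change in bond order that C1-C8 has made at the transition state of the 2-thienyl member, 13%, is smaller than that at the transition state of the trifluoromethyl member, 29%.

Then comes the other new bond, C9-C2, at the alkyne carbon that bears the hydrogen. How far has that one come? The share of its change in bond order that C9-C2 has made at the transition state of the trifluoromethyl member, 33%, is smaller than that at the transition state of the 2-thienyl member, 51%. Within the 2-thienyl member, C9-C2 is further along than C1-C8 at the transition state of the 2-thienyl member.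

What about the charges on the reacting atoms? Begin at the carbon that bears the group: the charge on C8 at the transition state of the 2-thienyl member, 0.01 e, is more positive than that at the transition state of the trifluoromethyl member, -0.10 e. On its neighbour C2, the charge on C2 at the transition state of the trifluoromethyl member, -0.17 e, is more positive than that at the transition state of the 2-thienyl member, -0.20 e. On the ring side, C1 is the partner of C8, and the charge on C1 at the transition state of the 2-thienyl member, -0.21 e, is more negative than that at the transition state of the trifluoromethyl member, -0.18 e. C9 is the partner of C2, and the charge on C9 at the transition state of the trifluoromethyl member, 0.10 e, and that at the transition state of the 2-thienyl member, 0.11 e, are about the same.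

Where does the step end? In each product C3-C6 rises to a double bond, and C8 and C2 are joined by a drawn double bond that carries the group. Here the calculation finds that the reaction energy in electronic energy between the separate, relaxed molecules of the two sides at ωB97M-V/def2-TZVP//B3LYP-D3(BJ)/def2-SVP in the gas phase for the 2-thienyl member, -41.7 kcal/mol, is higher than that for the trifluoromethyl member, -47.7 kcal/mol.

How far does the difference between the two barriers hang on the method? As computed, the barrier in electronic energy above the separated molecules at B3LYP-D3(BJ)/def2-SVP in the gas phase for the trifluoromethyl member, 15.5 kcal/mol, and that for the 2-thienyl member, 16.1 kcal/mol, are about the same.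

Does the share of change made by C1-C8 go along with the barrier in this pair?

In this pair the lower barrier in electronic energy above the separated molecules at ωB97M-V/def2-TZVP//B3LYP-D3(BJ)/def2-SVP in the gas phase goes with the larger share of its change in bond order that C1-C8 has made at the transition state.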